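The bonds that have to be made and broken are read from the labels of the reaction as drawn, `C=C[CH2:2][CH2:9][S@:8](C)=[O:4]>>C=C[CH:2]=[CH2:9].C[S:8][OH:4]`. The step drawn here, read from left to right, is a sulfoxide syn elimination. On the left stands one molecule, the sulfoxide `C=CCC[S@](C)=O`; on the right stand two, the diene `C=CC=C` and methanesulfenic acid `CSO`.

H2-O4 is the one new bond: the hydrogen H2, drawn on carbon C2 in the reactant, stands on the oxygen O4 in the acid. H2-C2 breaks. C9-S8 breaks as well, and the sulfur is thereby parted from the carbon chain. C2-C9, a single bond in the reactant, rises to a double bond, and S8-O4 drops from a double bond to a single bond. All five changes belong to the same step.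

The labels can be followed along the drawn skeleton of the reactant. O4 sits on S8, S8 on C9, C9 on C2, and C2 carries H2. The hydrogen thus starts at one end of this chain of atoms and the oxygen stands at the other.

Next come the groups at the reacting atoms. C2 is a methylene carbon: it bears H2, a second hydrogen, C9 and a vinyl group. C9 is a methylene carbon too, with two hydrogens, and it links C2 to S8. S8 bears O4, C9 and a methyl group, and it is drawn as a stereocentre with a defined configuration. O4 is the oxygen of the sulfoxide group, doubly bonded to S8 as drawn and carrying no hydrogen in the reactant.

The methyl group and the vinyl group are the two groups in the molecule besides the reacting atoms and their hydrogens. The methyl group stays on S8, which in the acid bears that methyl group and O4, the oxygen now carrying H2. The vinyl group stays on C2. In the diene, the double bond of the vinyl group and the new double bond between C2 and C9 are joined by a single bond, and the four carbons of the chain bear hydrogens alone.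

Energies are electronic, at B3LYP-D3(BJ)/def2-SVP in the gas phase, counted from the minimum at the reactant end of the path; how far a bond has come means the share made of its change in Wiberg bond order between the path's two ends. 20.7 kcal/mol is the barrier, -1.8 kcal/mol the reaction energy. The saddle point in numbers: H2-O4 1.28 Å (bond order 0.42), H2-C2 1.34 Å (bond order 0.45) and C9-S8 2.32 Å (bond order 0.48). On the mean the three forming and breaking bonds have come 49% of their way at the saddle point; the 34 steps of its class computed alike show a median of 50%, eight of ten between 49% and 52%: this step lies at the lower edge of that span, within a point of its end. These steps split at their median reaction energy, +1.1 kcal/mol: the half with the lower reaction energies has its saddle points at a median of 50%, the other half at 51%: within a point of each other: in this class the two halves do not part; this step is of the half with the lower reaction energies. Beside two other classes computed alike, from the most downhill on, each with its median reaction energy and the median of how far the bonds have come at its saddle points: 205 steps of the kind a Curtius rearrangement: -47.6 kcal/mol, 34%; 32 steps of the kind a Diels-Alder reaction of a 2-pyrone with an alkene: -13.6 kcal/mol, 40%; this step's own class, 34 steps: +1.1 kcal/mol, 50%. In this step's class the bonds have come within 2 points of the class's median in eight of ten or more of the steps: so much to allow for on a next step of the class. The def2-SVP basis is too small for the bonds of oxidised sulfur. On the same geometries the more reliable ωB97M-V/def2-TZVP gives this step a barrier of 32.3 kcal/mol and a reaction energy of +8.7 kcal/mol. In electronic energy the step is therefore uphill, not downhill. At ωB97M-V/def2-TZVP the median reaction energy for this step's class would be about +10 kcal/mol in place of +1.1 kcal/mol. At ωB97M-V/def2-TZVP the median reaction energy for the Curtius rearrangement would be about -56 kcal/mol in place of -47.6 kcal/mol. At ωB97M-V/def2-TZVP the median reaction energy for the Diels-Alder reaction of a 2-pyrone with an alkene would be about -21 kcal/mol in place of -13.6 kcal/mol.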